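`COc1cccc([C:5](=[O:7])[CH2:2][SiH:1](C)C)c1`

Look at the left-hand structure and you will find a ketone: O7 is doubly bonded to C5, and C5 carries a benzene ring with a methoxy group meta to it. On its other side C5 is bonded to the methylene carbon C2, and C2 carries Si1. That silicon bears two methyl groups and one hydrogen. Here is the whole change as drawn: `COc1cccc([C:5](=[O:7])[CH2:2][SiH:1](C)C)c1>>COc1cccc([C:5]([O:7][SiH:1](C)C)=[CH2:2])c1`. As drawn, from left to right, this step is a 1,3-shift of a silyl group from carbon to oxygen.

What has moved, then? On the right-hand side Si1 sits on O7, and C2 is a methylene end doubly bonded to C5. So Si1-O7 forms and Si1-C2 breaks, while C2-C5 rises to a double bond and C5-O7 drops to a single bond.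

Now ask what a forecaster working from these structures alone would say. The forecaster reasoned that no intermediate was implied, so it expected a single passage over one transition state. It pictured Si1, C2, C5 and O7 all bonded to some degree at once. The forecaster expected the lone pair of O7 to approach the open silicon, so it reasoned that Si1-O7 would change before Si1-C2. The forecaster judged that the transition state would be central, with neither bond at its final length. The forecaster argued that the cyclic arrangement would cost energy, and it thought that silicon's capacity for hypervalence would ease that cost.

Now follow the atoms along the path. What follows is electronic energy at B3LYP-D3(BJ)/def2-SVP in the gas phase wherever nothing else is named, with each barrier counted from the minimum at the reactant end of the path. Bond orders are Wiberg bond orders in the IAO basis. How many stages does the path run in? The blind forecast that the path would run in one stage holds: the path has a single stage.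

Keep your eye on Si1 and its two partners, O7 and C2. 50% into the stretch of the path in which the bonds change, the electronic energy at B3LYP-D3(BJ)/def2-SVP in the gas phase stands at 32.0 kcal/mol above the minimum at the reactant end of the path; Si1-O7 is 1.97 Å long (bond order 0.38), Si1-C2 is 2.24 Å long (0.43). Where does the transition state lie? The transition state comes at 54% of the stretch of the path in which the bonds change. And by bond order? The blind forecast that the transition state would be central holds: the two forming and breaking bonds have made 54% of their change in bond order at the transition state, on average: by that measure (under 40% early, over 60% late) it is central; where it lies on the way, in per cent of the stretch, is another measure.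

How high is this saddle point? The climb to it comes to a barrier of 28.4 kcal/mol in electronic energy above the minimum at the reactant end of the path at ωB97M-V/def2-TZVP//B3LYP-D3(BJ)/def2-SVP in the gas phase. Take the energies of the path itself and you have a barrier of 32.2 kcal/mol in electronic energy above the minimum at the reactant end of the path at B3LYP-D3(BJ)/def2-SVP in the gas phase. The blind forecast of 30.0 kcal/mol for the barrier in electronic energy above the minimum at the reactant end of the path at B3LYP-D3(BJ)/def2-SVP in the gas phase was 2.2 kcal/mol too low.

Do the bonds change together or one after the other? Si1-O7 is half changed at 51% of the stretch of the path in which the bonds change. Si1-C2 is half changed at 51% of that stretch. The blind forecast that Si1-O7 would change before Si1-C2 along the path stays open: the calculation does not settle it.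

Now look at Si1-O7 and Si1-C2 once more. 97% into the stretch of the path in which the bonds change, the electronic energy at B3LYP-D3(BJ)/def2-SVP in the gas phase stands at 13.1 kcal/mol above the minimum at the reactant end of the path; Si1-O7 is 1.74 Å long (bond order 0.69), Si1-C2 is 2.74 Å long (0.03). At 97% of that stretch the path is not yet at its end: the energy there lies 18.6 kcal/mol above the minimum at the product end of the path. The whole step has a reaction energy in electronic energy between the minima at the two ends of the path at B3LYP-D3(BJ)/def2-SVP in the gas phase that comes to -5.5 kcal/mol.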